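In `COC(=O)C[N+:9](=[CH2:7])[O-:4].C1CC1[N:8]=[CH2:5]>>COC(=O)C[N:9]1[CH2:7][CH2:5][N:8](C2CC2)[O:4]1`, the nitrone nitrogen N9 bears a methylene group carrying a methyl ester, and the imine nitrogen N8 bears a cyclopropyl ring. The step drawn here, read from left to right, is a 1,3-dipolar cycloaddition of a nitrone to an imine. This way round is one of two ways in which these two partners could add; calculation alone does not settle which way such partners take in an experiment. The nitrone contributes three atoms: C7, a methylene carbon, is double-bonded to N9, and N9 is single-bonded to O4. N9 carries the formal positive charge and O4 the formal negative charge. The imine contributes two atoms, its methylene carbon C5 and N8, joined by a double bond. Each of C7 and C5 bears two hydrogens and no further group. Two bonds form: C7-C5 joins the two methylene carbons, and O4-N8 joins the nitrone oxygen to the imine nitrogen. C7-N9 drops to a single bond, and C5-N8 drops to a single bond. The product's new five-membered ring runs through N9, C7, C5, N8 and O4, with O4 now bonded to two nitrogens and the formal charges gone from N9 and O4. Counted from the separated molecules: electronic energies, gas phase, geometries from B3LYP-D3(BJ)/def2-SVP throughout. The path computed for this step runs through the endo saddle point. -1.2 kcal/mol: by so much this step's barrier moves from M06-2X/def2-TZVP, 24.7 kcal/mol, to ωB97M-V/def2-TZVP, 23.5 kcal/mol. The class's own record, 65 steps computed alike: a median move of -0.7 kcal/mol, eight of ten from -1.1 kcal/mol to -0.3 kcal/mol: this step lies under the lower end of that span. For a next step computed alike expect the barrier at ωB97M-V/def2-TZVP within 0.4 kcal/mol of its barrier at M06-2X/def2-TZVP plus the class's median: eight of ten or more of the counted steps lay inside. If nothing is added, this step's barrier at M06-2X/def2-TZVP is 1.2 kcal/mol off the one at ωB97M-V/def2-TZVP; the class's median added gives a sum of 24.0 kcal/mol, 0.5 kcal/mol away: outside the allowance. The 65 steps counted do not include this step.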